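Take the drawing the way anyone who makes molecules takes it: `C[C@H]1C[C@:8]2(C3CCC3)[N:9]=[N:6][C@H:4]1[N:1]=[N:7]2>>C[C@H]1C[C:8](C2CCC2)=[N:9][N:6]=[CH:4]1.[N:7]#[N:1]`. The left side is a bridged bicycle with two bridgehead carbons, C8 and C4. C8 carries a cyclobutyl ring and C4 carries a hydrogen. Three bridges join them: the N9-N6 unit, the N1-N7 unit and a two-carbon bridge. In that two-carbon bridge, the methylene group stands next to C8 and the carbon with the methyl group stands next to C4.

As drawn, from left to right, this step is a retro-Diels-Alder loss of dinitrogen from the bridged adduct of an azine and an alkene or allene.

C4-N1 and N7-C8 break, and the N1-N7 unit leaves as `N#N`. C4-N6 rises to a double bond, C8-N9 rises to a double bond, and N9-N6 drops to a single bond. What stays behind is the six-membered ring of `C[C@@H]1[CH:4]=[N:6][N:9]=[C:8](C2CCC2)C1`, with the cyclobutyl ring still on C8 and the methyl group still on its ring carbon.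

How high is the barrier to this loss of dinitrogen? And how much does that number shift when the level changes while the structures stay put? The saddle point and the minima on both sides were optimised at B3LYP-D3(BJ)/def2-SVP, and each further level is a single point on those geometries. Here the level is B3LYP-D3(BJ)/def2-SVP in the gas phase, energies are told in electronic energy and a barrier is measured from the reactant at its lowest located minimum, save where something else is named.

Start with the shifts, taking the levels by name: the functional of the geometry's own level, then the others. Begin with the level that keeps the basis set: with B3LYP-D3(BJ)/def2-SVP as the reference, B3LYP/def2-SVP//B3LYP-D3(BJ)/def2-SVP moves the barrier, counted from the reactant at its lowest located minimum, by no more than 0.4 kcal/mol, in electronic energy in the gas phase: the two values count as about the same. Now the basis set changes, and with B3LYP-D3(BJ)/def2-SVP as the reference, B3LYP-D3(BJ)/def2-TZVP//B3LYP-D3(BJ)/def2-SVP gives a barrier, counted from the reactant at its lowest located minimum, that is 1.2 kcal/mol lower, in electronic energy in the gas phase. Other functionals come next, each on that same basis set. For the first of them, with B3LYP-D3(BJ)/def2-SVP as the reference, PBE0-D3(BJ)/def2-TZVP//B3LYP-D3(BJ)/def2-SVP gives a barrier, counted from the reactant at its lowest located minimum, that is 2.7 kcal/mol higher, in electronic energy in the gas phase. For the second, with B3LYP-D3(BJ)/def2-SVP as the reference, ωB97M-V/def2-TZVP//B3LYP-D3(BJ)/def2-SVP gives a barrier, counted from the reactant at its lowest located minimum, that is 3.2 kcal/mol higher, in electronic energy in the gas phase. For the third, with B3LYP-D3(BJ)/def2-SVP as the reference, ωB97X-D/def2-TZVP//B3LYP-D3(BJ)/def2-SVP gives a barrier, counted from the reactant at its lowest located minimum, that is 3.5 kcal/mol higher, in electronic energy in the gas phase.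

Those are the shifts. What about the barriers themselves, the numbers a reader meets in a paper? In the calculation, the barrier in electronic energy above the reactant at its lowest located minimum in the gas phase, always with the saddle point and the minima on both sides as optimised at B3LYP-D3(BJ)/def2-SVP, comes to 9.6 kcal/mol at B3LYP-D3(BJ)/def2-SVP, 9.2 kcal/mol at B3LYP/def2-SVP, 8.4 kcal/mol at B3LYP-D3(BJ)/def2-TZVP, 12.3 kcal/mol at PBE0-D3(BJ)/def2-TZVP, 12.8 kcal/mol at ωB97M-V/def2-TZVP and 13.1 kcal/mol at ωB97X-D/def2-TZVP.

The other end of the path is the right side of the drawing, with the ring and the dinitrogen as separate molecules. What does the whole change come to, level by level, in the same order? The step carries a reaction energy of -31.7 kcal/mol at B3LYP-D3(BJ)/def2-SVP in the gas phase, in electronic energy, between the separate, relaxed molecules of the two sides. Beside it stands a reaction energy of -37.7 kcal/mol at B3LYP/def2-SVP//B3LYP-D3(BJ)/def2-SVP in the gas phase, in electronic energy, between the separate, relaxed molecules of the two sides. Next comes a reaction energy of -37.5 kcal/mol at B3LYP-D3(BJ)/def2-TZVP//B3LYP-D3(BJ)/def2-SVP in the gas phase, in electronic energy, between the separate, relaxed molecules of the two sides. Then comes a reaction energy of -27.6 kcal/mol at PBE0-D3(BJ)/def2-TZVP//B3LYP-D3(BJ)/def2-SVP in the gas phase, in electronic energy, between the separate, relaxed molecules of the two sides. The fifth value is a reaction energy of -35.2 kcal/mol at ωB97M-V/def2-TZVP//B3LYP-D3(BJ)/def2-SVP in the gas phase, in electronic energy, between the separate, relaxed molecules of the two sides. The sixth value is a reaction energy of -35.7 kcal/mol at ωB97X-D/def2-TZVP//B3LYP-D3(BJ)/def2-SVP in the gas phase, in electronic energy, between the separate, relaxed molecules of the two sides.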